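In `CC[C:5]#[N+:1][CH-:3]/[C:9](C)=[N:7]/c1cc(F)cc(F)c1>>CC[c:5]1[n:1][cH:3][c:9](C)[n:7]1-c1cc(F)cc(F)c1`, the one bond that has to be made is C5-N7, and no bond is drawn as breaking. As drawn, from left to right, this step is a ring closure of a C-imidoyl nitrile ylide to an imidazole. C5 carries the ethyl group and is drawn with a triple bond to N1, which holds a formal positive charge. N1 is joined to C3, a carbon with one hydrogen and a formal negative charge. C3 is joined to C9, which bears the methyl group and a double bond to N7. N7 carries the aryl ring with its two fluorines. The product `CCc1ncc(C)n1-c1cc(F)cc(F)c1` has a five-membered ring, and neither formal charge remains in it.

The drawing asks for changes beyond the new bond. C3-C9, drawn single in the reactant, gains double-bond character in the ring. C9-N7, drawn double, and C5-N1, drawn triple, become ring bonds of the product. Throughout, the bond orders are of Wiberg's kind, in the IAO basis and the charges are IAO charges. Several questions stay open. How close have C5 and N7 come at the transition state? How much has the new bond formed there, and what has happened along the chain of atoms between its two ends? Does the charge on the two closing atoms shift on the way?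

The optimised saddle point has C5-N7 at 2.64 Å at the transition state, while the product has C5-N7 at 1.39 Å at the product end of the path. In terms of bond order, C5-N7 stands at 7% of its change in bond order at the transition state, which corresponds to a bond order of 0.15 for C5-N7. Along the chain, the transition state carries a bond order of 2.15 for C5-N1, a bond order of 1.20 for C3-C9 and a bond order of 1.61 for C9-N7. The reactant has a charge of 0.06 e on C5 at the reactant end of the path and a charge of -0.33 e on N7. The calculation then finds a charge of 0.12 e on C5 at the transition state and a charge of -0.34 e on N7. The transition state is early.

What remains is the height of the climb and the end of the step. For the energies, unless the sentence names something else, read every energy as enthalpy at B3LYP-D3(BJ)/def2-SVP in the gas phase and every barrier as measured from the minimum at the reactant end of the path. One set of structures, the saddle point and the minima on both sides as optimised at B3LYP-D3(BJ)/def2-SVP, gives a barrier in enthalpy above the minimum at the reactant end of the path in the gas phase of 0.4 kcal/mol at B3LYP-D3(BJ)/def2-SVP, 0.7 kcal/mol at B3LYP-D3(BJ)/def2-TZVP, -0.1 kcal/mol at ωB97M-V/def2-TZVP and 0.6 kcal/mol at ωB97X-D/def2-TZVP. Does a surrounding continuum move that height? At B3LYP-D3(BJ)/def2-SVP, in electronic energy, the SMD (solvation model based on density) continuum model of acetonitrile in place of the gas phase raises the barrier, counted from the reactant at its lowest located minimum, by 1.1 kcal/mol. For the second solvent, at B3LYP-D3(BJ)/def2-SVP, in electronic energy, the SMD (solvation model based on density) continuum model of toluene in place of the gas phase moves the barrier, counted from the reactant at its lowest located minimum, by 0.7 kcal/mol: the two values count as about the same. Where does the step end? The path closes with a -51.7 kcal/mol reaction energy between the minima at the two ends of the path, in enthalpy at B3LYP-D3(BJ)/def2-SVP in the gas phase. This step's reaction energy is better taken from ωB97M-V/def2-TZVP, which on the same geometries gives -58.8 kcal/mol in enthalpy.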